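`Brc1cc[c:4]([O:6]/[CH:3]=[N:8]/c2ccccc2)cc1`

Which bonds have to be made and broken, you ask? You read C4-N8 and C4-O6 straight off the reaction as drawn: `Brc1cc[c:4]([O:6]/[CH:3]=[N:8]/c2ccccc2)cc1>>Brc1cc[c:4]([N:8](c2ccccc2)[CH:3]=[O:6])cc1`. As drawn, from left to right, this step is a Chapman rearrangement.

What are you looking at on the left? C3 is a carbon bearing one hydrogen, and it holds O6 by a single bond and N8 by a double bond. O6 carries on to C4, a carbon of a six-membered ring, and that ring has a bromine on the carbon para to C4. N8 bears a phenyl ring. So the reactant is an aryl imidate with an aromatic ring at each end of its oxygen-carbon-nitrogen chain, and the product on the right is an isomer of it, one molecule giving one molecule.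

Which of the two rings takes part? The bromophenyl ring does, through C4. The phenyl ring on N8 keeps its bond to nitrogen, and the bromine keeps its place on the ring.

Now go through the four bonds that change. C4-N8 is the new bond, joining the ring carbon to the nitrogen. C4-O6 breaks, so the bromophenyl ring has exchanged oxygen for nitrogen as its partner. O6-C3 rises to a double bond, and C3-N8 drops to a single bond.

What do you have on the right, then? A formamide: C3 now bears a double bond to O6 along with its hydrogen, and N8 now bears three carbons, namely C3, C4 and the carbon of the phenyl ring.

Geometries from B3LYP-D3(BJ)/def2-SVP; on them electronic energies in the gas phase, barriers from the reactant at its lowest located minimum. This step's barrier reads 44.5 kcal/mol at B3LYP-D3(BJ)/def2-SVP and 42.8 kcal/mol at B3LYP-D3(BJ)/def2-TZVP, a move by -1.7 kcal/mol. The 102 steps of its class computed alike show -0.5 kcal/mol in the median for that change, eight of ten between -1.8 kcal/mol and +0.1 kcal/mol: this step lies inside that span. A small median move, -0.5 kcal/mol: on a next step of this class computed alike allow for 1.3 kcal/mol around the barrier at B3LYP-D3(BJ)/def2-SVP with the median added: so near the sum came to the barrier at B3LYP-D3(BJ)/def2-TZVP in eight of ten or more of these steps. For this step the sum is 44.0 kcal/mol and the barrier at B3LYP-D3(BJ)/def2-TZVP 42.8 kcal/mol: 1.2 kcal/mol apart, within the allowance.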